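A: Start with what the forecaster could see. It had the two drawn structures, `[CH2:1]=[CH:7][O:6][CH2:9]/[CH:2]=[CH:8]\Oc1ccccc1` and `C=C[C@@H](CC=O)Oc1ccccc1`, the list of bonds that change, and the chair shape of the ring of six reacting atoms. It saw no computed number at all.

B: And what do the drawings alone say?

A: C1-C8 forms and O6-C9 breaks. C7-O6 rises to a double bond, which gives the aldehyde, and C9-C2 rises to a double bond, which gives the terminal vinyl group. C1-C7 drops to a single bond, and C2-C8 drops to a single bond. The phenoxy group stands on C8.

B: How did the reasoning go from there?

A: The forecaster reasoned that the oxygen on C8 would support positive character in the allyl part while O6-C9 stretches. It expected both partial bonds to be long at the saddle point. The forecaster judged that breaking would be advanced and that making would only be beginning, so it expected a central transition state.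

B: What about the height of the climb?

A: The forecaster thought that the cis double bond would put the phenoxy group pseudoaxial in the chair, and it thought that this cost would offset any electronic help. It expected a barrier close to that of the unsubstituted parent ether, perhaps slightly below it.

B: Then to the optimised saddle point. Where does the new carbon-carbon contact stand?

A: The structure has C1-C8 at 2.42 Å at the transition state, against C1-C8 at 1.54 Å at the product end of the path. The blind forecast of 2.30 Å for C1-C8 at the transition state was 0.12 Å too short, which counts as a hit.

B: And the ether bond that is given up?

A: It starts with O6-C9 at 1.43 Å at the reactant end of the path, and the saddle point shows O6-C9 at 2.00 Å at the transition state. On that distance, the forecast of 1.95 Å for O6-C9 was 0.05 Å too short, which counts as a hit.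

B: Lengths are one measure. How far have the bonds come electronically?

A: A convention is needed: by bond order is meant the Wiberg bond order in the IAO basis, by charge the IAO charge, at B3LYP-D3(BJ)/def2-SVP. With it, C1-C8 stands at 29% of its change in bond order at the transition state, and O6-C9 stands at 60% of its change in bond order. In the mean, the two forming and breaking bonds have made 44% of their change in bond order on average.

B: What does that make of the position along the path?

A: The blind forecast that the transition state would be central holds: the transition state is central.

B: Is the motion at the saddle point shared between the two bonds?

A: The structure carries a single imaginary frequency of 401i cm-1. Within that mode, C1-C8 makes up 46% of the stretching of the two forming and breaking bonds in the imaginary mode, and O6-C9 makes up 54% of the stretching of the two forming and breaking bonds in the imaginary mode.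

B: Now the energies. Which convention applies?

A: This one: unless something else is named, an energy here is an enthalpy at ωB97M-V/def2-TZVP on geometries from B3LYP-D3(BJ)/def2-SVP in the gas phase, and a barrier is counted from the reactant at its lowest located minimum. The product side comes with a reaction energy of -17.0 kcal/mol in enthalpy between the separate, relaxed molecules of the two sides at ωB97M-V/def2-TZVP//B3LYP-D3(BJ)/def2-SVP in the gas phase.

B: And the climb itself?

A: The calculation finds a 31.1 kcal/mol barrier in enthalpy above the reactant at its lowest located minimum at ωB97M-V/def2-TZVP//B3LYP-D3(BJ)/def2-SVP in the gas phase. As to that height, the blind forecast of 28.5 kcal/mol for the barrier in enthalpy above the reactant at its lowest located minimum at ωB97M-V/def2-TZVP//B3LYP-D3(BJ)/def2-SVP in the gas phase was 2.6 kcal/mol too low.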